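`C[SiH:1](C)[CH2:5]/[CH:3]=[CH:2]/[N+](=O)[O-]`

Silicon, labelled Si1, carries one hydrogen and two methyl groups, and its fourth bond goes to the methylene carbon C5. C5 is joined to C3, which carries one hydrogen, and C3 is doubly bonded to C2, which carries one hydrogen and the nitro group. The three carbons C5, C3 and C2 form a chain with the dimethylsilyl group at one end and the nitro group at the other. The double bond is drawn with C5 and the nitro group on opposite sides. The nitro group is attached through its nitrogen, which has a formal positive charge, and one of its two oxygens has a formal negative charge, leaving the molecule neutral overall. The reactant, with its labels, is `C[SiH:1](C)[CH2:5]/[CH:3]=[CH:2]/[N+](=O)[O-]`; it has no ring and no stereocentre. The reaction is `C[SiH:1](C)[CH2:5]/[CH:3]=[CH:2]/[N+](=O)[O-]>>C[SiH:1](C)[C@H:2]([N+](=O)[O-])[CH:3]=[CH2:5]`. At silicon, Si1-C2 forms and Si1-C5 breaks. In the carbon chain, C5-C3 rises to a double bond and C3-C2 drops to a single bond. The dimethylsilyl group thereby moves from one end of the chain to the other, with its hydrogen and both methyl groups still on silicon. The product is `[CH2:5]=[CH:3][C@@H:2]([N+](=O)[O-])[SiH:1](C)C`, an isomer of the reactant. In it, C2 carries four different groups: the dimethylsilyl group, the nitro group, its hydrogen and a vinyl group, and it is drawn as one enantiomer. The vinyl group consists of C3, with its one hydrogen, and C5, now a terminal methylene carbon with its two hydrogens. In the reactant the carbon bearing the nitro group belongs to the double bond; in the product that carbon stands next to the double bond, outside it. The formal charges of the nitro group are the same in both structures.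
This reaction's class has a card, which rests on 33 reactions of our own computing; each is, as drawn, a 1,3-silyl shift of an allylsilane, and has a path that joins its two ends; all of them start from an (E)- or (Z)-3-substituted allylsilane with three hydrogens on silicon, an (E)-3-substituted allyldimethylsilane, or an (E)-crotylsilane with two hydrogens and an aryl or tert-butyl group on silicon; of this reaction the same holds, and the card was counted without it. A barrier counts from the minimum at the reactant end of the path; all energies are electronic, at ωB97M-V/def2-TZVP//B3LYP-D3(BJ)/def2-SVP in the gas phase. The card's median barrier, 47.1 kcal/mol, serves as the estimate for this reaction; eight of ten of the card's barriers lie between 45.4 kcal/mol and 49.9 kcal/mol. How far such an estimate carries, the members show: left out in turn and given the median of the others, they are missed by 1.8 kcal/mol on the mean; for 76% of them the estimate lies within two kcal/mol. For this reaction the calculation gives a barrier of 42.7 kcal/mol. Against the card's middle eight tenths this barrier lies under the span's lower end. The estimate came out 4.4 kcal/mol too high, a miss larger than the card's mean error of 1.8 kcal/mol. At the saddle point, for Si1-C2 eight of ten of the card's reactions have 2.29 Å to 2.40 Å; their median, the estimate, is 2.36 Å, and the calculation gives 2.43 Å, 0.07 Å from it; for Si1-C5 eight of ten of the card's reactions have 2.33 Å to 2.49 Å; their median, the estimate, is 2.37 Å, and the calculation gives 2.51 Å, 0.14 Å from it. As judged by how far its bonds have changed, the saddle point is central.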